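`[CH2:9]=[O+:5][O-:7].COC(C[OH:8])OC`

The carbon C9 of `[CH2:9]=[O+:5][O-:7]` carries two hydrogens and is doubly bonded to O5, which bears a formal positive charge; O5 is joined to the terminal oxygen O7, which bears a formal negative charge. In `COC(C[OH:8])OC`, the hydroxyl oxygen O8 holds H8 and stands on a methylene group, and the neighbouring carbon of that methylene carries two methoxy groups and one hydrogen. The step as drawn is `[CH2:9]=[O+:5][O-:7].COC(C[OH:8])OC>>COC(C[O:8][CH2:9][O:5][OH:7])OC`. The step drawn here, read from left to right, is an addition of the O-H bond of a single water or alcohol molecule across a carbonyl oxide, computed in the gas phase. The carbonyl oxide here is that of formaldehyde, a chain of one carbon and two oxygens, and the alcohol has an acetal carbon next to its carbinol carbon. The product side holds one molecule, `COC(C[O:8][CH2:9][O:5][OH:7])OC`. Two bonds are new there: C9-O8 forms, joining the alcohol oxygen to the carbon of the carbonyl oxide, and O7-H8 forms, as H8 passes from O8 to O7. The O8-H8 bond is lost. C9-O5 drops to a single bond, and the drawing of the product carries no formal charge on O5 or O7. In the product, O8 is an ether oxygen between two carbons, C9 is a methylene carbon bound to O8 and O5, and O5 and O7 make up a terminal hydroperoxy group. Electronic energies in the gas phase are used throughout; only the level of the energy changes: the geometries are those of B3LYP-D3(BJ)/def2-SVP; reaction energies are differences between the separate, relaxed molecules of the two sides. The reaction energy of this step is -59.7 kcal/mol at M06-2X/def2-TZVP, -57.8 kcal/mol at ωB97M-V/def2-TZVP; that is a shift of +1.9 kcal/mol. Among the 95 steps counted for this class, the median shift is +1.6 kcal/mol and eight of ten fall between +0.5 kcal/mol and +2.2 kcal/mol; this step, one of those counted, lies inside that span. Given a further step of the class, add 1.6 kcal/mol to its reaction energy at M06-2X/def2-TZVP to estimate the one at ωB97M-V/def2-TZVP, allowing 1.1 kcal/mol (how far the span above reaches from its median); what the margin covers is the shift's spread among the counted steps, not the error of either level. On this step: -59.7 kcal/mol plus 1.6 kcal/mol gives -58.1 kcal/mol; the value computed at ωB97M-V/def2-TZVP is -57.8 kcal/mol; 0.3 kcal/mol apart, inside the margin.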